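`[F:6][C:7][F:3].CC(C)(c1ccc([N+](=O)[O-])cc1)[C:4]#[CH:5]`

Two bonds have to be made, C7-C5 and C7-C4, and the drawing marks no bond as broken. A careful reader takes nothing beyond that on trust and starts from the structures themselves: `[F:6][C:7][F:3].CC(C)(c1ccc([N+](=O)[O-])cc1)[C:4]#[CH:5]>>CC(C)(c1ccc([N+](=O)[O-])cc1)[C:4]1=[CH:5][C@@:7]1([F:6])[F:3]`. On the left, C7 carries F6 and F3 and nothing else. The other molecule holds a triple bond between C4 and C5; C5 bears one hydrogen, and C4 is attached to a carbon that carries two methyl groups and a para-nitrophenyl group. On the right, C7 is bonded to both C4 and C5, F6 and F3 are still on C7, and C5-C4 is drawn as a double bond. The new ring of the drawn product has three members, and the two methyl groups and the para-nitrophenyl group are drawn unchanged. The step drawn here, read from left to right, is an addition of a singlet carbene to an alkyne (a cyclopropene forms).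

A drawing carries no energies and no distances, and those are what a doubter has to ask for. Three questions are open: where the transition state lies, how high it stands, and how far C7-C5 and C7-C4 have come there. Each gets its own turn below, and each answer comes from the calculation alone.

For all that comes, energies are given in electronic energy at B3LYP-D3(BJ)/def2-SVP in the gas phase, unless something else is named, and a barrier is counted from the complex of the two partners. Bond orders are Wiberg bond orders in the IAO basis.

Where on the path does the transition state lie? The transition state comes at 38% of the stretch of the path in which the bonds change. How high does it stand? The calculation puts that climb at an 8.8 kcal/mol barrier in electronic energy above the complex of the two partners at B3LYP-D3(BJ)/def2-SVP in the gas phase. Beside it stands a 14.7 kcal/mol barrier in electronic energy above the complex of the two partners at ωB97M-V/def2-TZVP//B3LYP-D3(BJ)/def2-SVP in the gas phase.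

And where do C7-C5 and C7-C4 stand at that same point? At 38% of the stretch of the path in which the bonds change the electronic energy at B3LYP-D3(BJ)/def2-SVP in the gas phase is 8.8 kcal/mol above the complex of the two partners, with C7-C5 at 2.53 Å (bond order 0.35), C7-C4 at 1.95 Å (0.41). How far have those two bonds come, counted in bond order? The two forming bonds have made 37% of their change in bond order at the transition state, on average: by that measure (under 40% early, over 60% late) it is early; where it lies on the way, in per cent of the stretch, is another measure. The path has a single stage.

Where do C7-C5 and C7-C4 stand at the close of the stretch in which the bonds change? At 100% of the stretch of the path in which the bonds change the electronic energy at B3LYP-D3(BJ)/def2-SVP in the gas phase is 29.0 kcal/mol below the complex of the two partners, with C7-C5 at 1.69 Å (bond order 0.89), C7-C4 at 1.41 Å (1.04). The point at 100% of that stretch is not the path's end: its energy stands 24.4 kcal/mol above the minimum at the product end of the path. The calculation gives a reaction energy of -53.4 kcal/mol in electronic energy between the minima at the two ends of the path at B3LYP-D3(BJ)/def2-SVP in the gas phase. With the geometries unchanged, a better level, ωB97M-V/def2-TZVP, gives this step a reaction energy of -47.1 kcal/mol.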